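What is the barrier of the step `ClC=[C:1]=[O:3].C[C:6](Cl)=[C:4]=O>>C[C@@:6]1(Cl)/[C:1](=C/Cl)[O:3][C:4]1=O` in each of two calculations on one set of geometries, where does this step stand among the steps of its class, and what allowance does that give for a next step of the class?

In `[O:3]=[C:1]=CCl`, chlorine and a hydrogen sit on the carbon next to C1. In `C[C:6](Cl)=[C:4]=O`, chlorine and a methyl group sit on C6 itself, and C6 carries no hydrogen. As drawn, from left to right, this step is a [2+2] cycloaddition of two ketenes to a 4-alkylidene beta-lactone (the diketene type).

The molecule `[O:3]=[C:1]=CCl` is chloroketene: its cumulated chain runs from the chlorine-bearing carbon through C1 to O3, with C1 as the central carbon and O3 as the terminal oxygen. The molecule `C[C:6](Cl)=[C:4]=O` is chloro(methyl)ketene: its chain runs from C6 through C4 to an unlabelled oxygen, with C4 as the central carbon. Two bonds form between the molecules. C6-C1 forms, linking the substituted end of chloro(methyl)ketene to the central carbon of chloroketene. C4-O3 forms, linking the central carbon of chloro(methyl)ketene to the oxygen of chloroketene. C6-C4 drops to a single bond, and C1-O3 drops to a single bond. The double bond from C1 to the chlorine-bearing carbon and the double bond from C4 to the unlabelled oxygen stand as double bonds on both sides of the equation. Each carbon-chlorine bond also stays in place.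

The product `C[C@:6]1(Cl)[C:4](=O)[O:3]/[C:1]1=C\Cl` holds a new four-membered ring of three carbons and one oxygen. In it, C6 bears the methyl group, the chlorine and two ring bonds, and it is drawn with one defined configuration. C1 bears the exocyclic double bond, O3 links C1 to C4, and C4 bears the carbonyl oxygen.

Barriers from the separated molecules, in electronic energy, in the gas phase, on geometries optimised at B3LYP-D3(BJ)/def2-SVP. This step's barrier is 8.8 kcal/mol at B3LYP-D3(BJ)/def2-SVP and 12.2 kcal/mol at ωB97M-V/def2-TZVP: it moves by +3.4 kcal/mol. Eight of ten of the 266 steps of its class computed alike show a move between +0.7 kcal/mol and +3.4 kcal/mol, with a median of +2.4 kcal/mol: this step lies at the upper edge of that span. In eight of ten or more of these steps the class's median, added to the barrier at B3LYP-D3(BJ)/def2-SVP, gave the barrier at ωB97M-V/def2-TZVP to within 1.7 kcal/mol: on a next step of the class computed alike allow for that much. Held against this step: the sum, 11.2 kcal/mol, lies 1.0 kcal/mol from the barrier at ωB97M-V/def2-TZVP, 12.2 kcal/mol: inside the allowance.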